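`C[Si](C)(C)[C:6]1=[C:3](Cl)[C:5](=O)[C:2](=[O:1])[N:8]1C`

The forecaster thought at once of the ring carbon C2 and its oxygen O1. The step as drawn is `C[Si](C)(C)[C:6]1=[C:3](Cl)[C:5](=O)[C:2](=[O:1])[N:8]1C>>C[Si](C)(C)/[C:6](=[N:8]\C)[C:3](Cl)=[C:5]=O.[C-:2]#[O+:1]`. The step drawn here, read from left to right, is a loss of carbon monoxide from a pyrrole-2,3-dione to an imidoylketene.

The left-hand structure, `C[N:8]1[C:2](=[O:1])[C:5](=O)[C:3](Cl)=[C:6]1[Si](C)(C)C`, is a five-membered ring of N8, C2, C5, C3 and C6. C2 and C5 are adjacent carbonyl carbons. N8 bears a methyl group, C3 bears chlorine, and C6 bears the trimethylsilyl group and is doubly bonded to C3. Inside the ring, C2 is bonded to N8 and to C5, and outside it C2 is bonded to O1. Two bonds break, N8-C2 and C2-C5, and C2 leaves with O1 as carbon monoxide. The four remaining ring atoms open into the chain `C/[N:8]=[C:6](/[C:3](Cl)=[C:5]=O)[Si](C)(C)C`. In that chain N8-C6 rises to a double bond, C5-C3 rises to a double bond, and C3-C6 drops to a single bond, so C5 ends as the ketene carbon and N8 as an imine nitrogen on C6; in the departing carbon monoxide, C2-O1 rises to a triple bond.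

The forecaster reasoned that the two breaking bonds would be unequal. It judged C2-C5 to be a weak link between two adjacent acyl groups. Stretching that bond should develop ketene character at C5, and the chloro-substituted double bond and the silyl group should support that character. The forecaster judged N8-C2 to be an amide bond with partial double-bond character from the nitrogen lone pair, and it expected that bond to resist stretching. C2-C5 should therefore be the more stretched of the two at the transition state, and N8-C2 should trail it. The forecaster reasoned that strong sigma bonds would have to break, and it thought the ring would have to lose its cyclic conjugation before the ketene and imine pi systems could form. The barrier should then exceed that of a simple ring opening, but it should stay below the energy of the bonds involved because the extrusion would be concerted. The transition state was expected to be central, with the conjugation of the products only partly established.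

The computed path comes next, beginning with the height of the climb. The setting, unless another is named: free energy (low modes after Grimme, 1 M), B3LYP-D3(BJ)/def2-SVP, the gas phase, with a barrier measured from the minimum at the reactant end of the path. The path has a single stage. For the departure of carbon monoxide from the ring, the calculation gives a barrier that comes to 49.5 kcal/mol above the minimum at the reactant end of the path, in free energy (low modes after Grimme, 1 M) at B3LYP-D3(BJ)/def2-SVP in the gas phase. The blind forecast of 34.0 kcal/mol for the barrier in free energy (low modes after Grimme, 1 M) above the minimum at the reactant end of the path at B3LYP-D3(BJ)/def2-SVP in the gas phase turned out 15.5 kcal/mol too low. The balance of the whole step stands at a 39.7 kcal/mol reaction energy between the minima at the two ends of the path, in free energy (low modes after Grimme, 1 M) at B3LYP-D3(BJ)/def2-SVP in the gas phase.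

The geometry of the saddle point comes into view through its vibrations, and the optimised structure has a single imaginary frequency of 199i cm-1. At the ring nitrogen, the distance to the leaving carbon runs from an N8-C2 distance of 1.39 Å at the reactant end of the path to an N8-C2 distance of 2.17 Å at the transition state. The forecast of 1.72 Å for N8-C2 turned out 0.45 Å too short. On the other side of the leaving carbon, the stretch runs from a C2-C5 distance of 1.56 Å at the reactant end of the path to a C2-C5 distance of 2.44 Å at the transition state. The forecast of 2.15 Å for C2-C5 turned out 0.29 Å too short. In the motion across the saddle point, of the stretching of the two breaking bonds in the imaginary mode, C2-C5 makes up 58%.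

The electrons can be followed atom by atom. Charges are IAO charges and bond orders are Wiberg bond orders in the IAO basis. The two breaking bonds retain a bond order of 0.28 for N8-C2 at the transition state and a bond order of 0.15 for C2-C5. The departing fragment has a bond order of 2.34 for C2-O1. Along the chain, the saddle point has a bond order of 1.76 for N8-C6, a bond order of 1.51 for C5-C3 and a bond order of 1.12 for C3-C6. The charge on the leaving carbon is 0.37 e on C2 at the reactant end of the path and 0.14 e on C2 at the transition state. The future ketene carbon shows 0.30 e on C5 at the reactant end of the path and 0.44 e on C5 at the transition state. The nitrogen shows -0.15 e on N8 at the reactant end of the path and -0.22 e on N8 at the transition state.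

How far along the path does the saddle point lie? N8-C2 stands at 78% of its change in bond order, and C2-C5 stands at 83% of its change in bond order. On average the two breaking bonds stand at 81% of their change in bond order. The blind forecast that the transition state would be central does not hold: this is a late transition state. This step's reaction energy is better taken from ωB97M-V/def2-TZVP, which on the same geometries gives +31.6 kcal/mol in free energy.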